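What the forecaster had in hand for this case was the two structures, the bonds that change, the level and the medium. No number of the calculation was in view, and neither was any picture of the saddle point. The step as drawn is `Br[C:1]([CH:8]=[CH2:9])=[CH2:7].C[Si](C)(C)C[CH:5]=[O:4]>>C[Si](C)(C)C[C@@H:5]1[CH2:9][CH:8]=[C:1](Br)[CH2:7][O:4]1`. As drawn, from left to right, this step is a hetero-Diels-Alder reaction of a diene with a heterodienophile. Partner A is `[CH2:9]=[CH:8][C:1](=[CH2:7])Br`, which bears C1, C7, C8 and C9, and partner B is `C[Si](C)(C)C[CH:5]=[O:4]`, which bears O4 and C5.

The drawing settles a good deal. In partner A, C1 carries the bromine and is doubly bonded to the methylene end C7. A single bond joins C1 to C8, and C8 is doubly bonded to the methylene end C9. In partner B, C5 bears the trimethylsilylmethyl group and is doubly bonded to O4. Two bonds form, C9-C5 and C7-O4, and a six-membered ring closes through O4, C5, C9, C8, C1 and C7. In the product C8-C1 has risen to a double bond, while C9-C8, C1-C7 and C5-O4 have each dropped to a single bond. The bromine stays on C1, and the silicon-bearing group stays on C5.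

The forecaster reasoned that the carbonyl group of partner B would make a poor partner for a thermal reaction. It mistakenly thought that the carbonyl pi bond would lack the polarisation of an electron-poor alkene, when in fact the carbonyl bond is the more strongly polarised. The forecaster assumed that no catalyst would be there to activate it. The bromine on C1 was thought to withdraw electron density mildly from partner A. The forecaster judged that this would give the reaction no help. The forecaster inferred its figure for the barrier from these points. For the geometry, the forecaster expected C7-O4 to look more advanced in absolute distance, since oxygen would be the smaller and more electronegative atom. It expected C9-C5 to stand at a greater distance. Each bond should be stretched by a similar fraction of its final length. The forecaster concluded that the transition state would lie in the middle of the reaction coordinate.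

The height of the climb comes first, and here unless something else is named, barriers are counted from the separated molecules and given in electronic energy, in the gas phase, at ωB97X-D/def2-TZVP//B3LYP-D3(BJ)/def2-SVP. Level after level on the same structures (the saddle point and the minima on both sides, from B3LYP-D3(BJ)/def2-SVP), the barrier in electronic energy above the separated molecules in the gas phase reads 24.3 kcal/mol at B3LYP-D3(BJ)/def2-SVP, 28.4 kcal/mol at B3LYP-D3(BJ)/def2-TZVP, 26.0 kcal/mol at M06-2X/6-31G(d), 30.2 kcal/mol at ωB97M-V/def2-TZVP and 31.4 kcal/mol at ωB97X-D/def2-TZVP. The blind forecast of 27.0 kcal/mol for the barrier in electronic energy above the separated molecules at ωB97X-D/def2-TZVP//B3LYP-D3(BJ)/def2-SVP in the gas phase proved 4.4 kcal/mol too low.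

Two continuum media offer a view of the same saddle point. Going from the gas phase to a conductor-like polarizable continuum model of acetonitrile at B3LYP-D3(BJ)/def2-SVP, in electronic energy, raises the barrier, counted from the separated molecules, by 1.7 kcal/mol. Going from the gas phase to the SMD (solvation model based on density) continuum model of toluene at B3LYP-D3(BJ)/def2-SVP, in electronic energy, moves the barrier, counted from the separated molecules, by 0.4 kcal/mol: the two values count as about the same. Beyond the saddle point lies the product, and the step as a whole comes to a -24.7 kcal/mol reaction energy between the separate, relaxed molecules of the two sides, in electronic energy at ωB97X-D/def2-TZVP//B3LYP-D3(BJ)/def2-SVP in the gas phase.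

The cost of reaching the saddle point can be divided between the partners. The electronic distortion energy of partner B at B3LYP-D3(BJ)/def2-SVP in the gas phase, 12.5 kcal/mol, is smaller than that of partner A, 27.2 kcal/mol. Set against these costs stands an electronic interaction energy of -15.3 kcal/mol between the two distorted partners at the transition state at B3LYP-D3(BJ)/def2-SVP in the gas phase. The frontier orbitals of the separate molecules come next. The gap from the HOMO of partner B to the LUMO of partner A at B3LYP-D3(BJ)/def2-SVP, 5.5 eV, is smaller than the gap from the HOMO of partner A to the LUMO of partner B at B3LYP-D3(BJ)/def2-SVP, 6.2 eV.

Now the geometry. The saddle point belongs to the exo path, and the reacting atoms form a ring of six atoms in it. This structure has a single imaginary frequency of 571i cm-1. The carbon-carbon contact in the optimised structure has C9-C5 measuring 2.12 Å at the transition state. The forecast of 2.22 Å for C9-C5 proved 0.10 Å too long, which counts as a hit. The contact to oxygen has C7-O4 measuring 1.95 Å. The forecast of 2.05 Å for C7-O4 proved 0.10 Å too long, which counts as a hit. For scale, the finished ring has C9-C5 measuring 1.53 Å at the product end of the path and C7-O4 measuring 1.41 Å.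

The next question is the progress of each bond, and here charges are IAO charges and bond orders are Wiberg bond orders in the IAO basis, at B3LYP-D3(BJ)/def2-SVP. The bond order of C9-C5 at the transition state, 0.43, and that of C7-O4, 0.41, are about the same. The chain of partner A has a bond order of 1.40 for C8-C1 at the transition state, a bond order of 1.44 for C9-C8 and a bond order of 1.42 for C1-C7. The carbonyl group of partner B has a bond order of 1.41 for C5-O4. The path runs in one stage, and along the path C9-C5 and C7-O4 change together. C9-C5 has covered 43% of the way to its product bond order at the transition state, and C7-O4 has covered 42% of the way to its product bond order. The blind forecast that the transition state would be central holds: the saddle point is central.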